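`CC(=O)c1ccc(-[c:1]2[n:6][n:5](C3CC3)[c:8](=O)[o:2]2)cc1`

The one position that changes in this series is the group on C1, and seven groups are tried there: 4-acetylphenyl, 3-methoxyphenyl, 3-nitrophenyl, 4-methoxyphenyl, 4-(trifluoromethyl)phenyl, 2-methoxyphenyl and 2-fluorophenyl. Everything else in the molecule is the same from member to member.

Here is the 4-acetylphenyl member as drawn: `CC(=O)c1ccc(-[c:1]2[n:6][n:5](C3CC3)[c:8](=O)[o:2]2)cc1>>CC(=O)c1ccc([C:1]#[N+:6][N-:5]C2CC2)cc1.O=[C:8]=[O:2]`. Start with the ring. It has five atoms, and going round it they are C1, N6, N5, C8 and O2. C1 carries the phenyl group, N5 carries a cyclopropyl group in every member, and C8 carries a carbonyl oxygen. Two ring bonds break, C1-O2 and N5-C8. C8 and O2 leave with the carbonyl oxygen as carbon dioxide. What stays behind is an open chain: the phenyl group on C1, a triple bond drawn between C1 and N6, a plus charge on N6, and a minus charge on N5, which still holds the cyclopropyl group. One molecule becomes two, in the same way in all seven members.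

The differences all sit on the phenyl group attached to C1, and they sort by place. In the 2-fluorophenyl and 2-methoxyphenyl members, the substituent stands next to the ring carbon that bears C1, as in `O=c1oc(-c2ccccc2F)nn1C1CC1`. In the 3-methoxyphenyl and 3-nitrophenyl members, one ring carbon lies between the two, as in `O=c1oc(-c2cccc([N+](=O)[O-])c2)nn1C1CC1`. In the 4-acetylphenyl, 4-methoxyphenyl and 4-(trifluoromethyl)phenyl members, the substituent stands straight across the ring, as in `O=c1oc(-c2ccc(C(F)(F)F)cc2)nn1C1CC1`. The methoxy group turns up at all three places.

As someone who plans with such rings, I have three questions. What does it cost to open this ring, and how much does the group on C1 shift that cost? How far have the two ring bonds come at the top of the climb? And where do the products lie relative to the starting ring?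

The setting, unless another is named: electronic energy, ωB97M-V/def2-TZVP//B3LYP-D3(BJ)/def2-SVP, the gas phase, with a barrier measured from the minimum at the reactant end of the path. The lowest barrier in electronic energy above the minimum at the reactant end of the path at ωB97M-V/def2-TZVP//B3LYP-D3(BJ)/def2-SVP in the gas phase in the series is 56.7 kcal/mol, for the 2-methoxyphenyl member. The 2-fluorophenyl ring shows a 59.9 kcal/mol barrier in electronic energy above the minimum at the reactant end of the path at ωB97M-V/def2-TZVP//B3LYP-D3(BJ)/def2-SVP in the gas phase for the 2-fluorophenyl member. Setting a methoxy group against a nitro group, the barrier in electronic energy above the minimum at the reactant end of the path at ωB97M-V/def2-TZVP//B3LYP-D3(BJ)/def2-SVP in the gas phase for the 4-methoxyphenyl member, 59.2 kcal/mol, is lower than that for the 3-nitrophenyl member, 63.2 kcal/mol. Turning to the acetyl group, the barrier in electronic energy above the minimum at the reactant end of the path at ωB97M-V/def2-TZVP//B3LYP-D3(BJ)/def2-SVP in the gas phase for the 3-methoxyphenyl member, 60.1 kcal/mol, is lower than that for the 4-acetylphenyl member, 62.0 kcal/mol. The trifluoromethyl group comes in with a 62.7 kcal/mol barrier in electronic energy above the minimum at the reactant end of the path at ωB97M-V/def2-TZVP//B3LYP-D3(BJ)/def2-SVP in the gas phase for the 4-(trifluoromethyl)phenyl member. Across the seven members the calculation finds a range of 6.5 kcal/mol between the lowest and the highest value of the barrier in electronic energy above the minimum at the reactant end of the path at ωB97M-V/def2-TZVP//B3LYP-D3(BJ)/def2-SVP in the gas phase in the series.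

Now the ring bonds themselves: bond orders are Wiberg bond orders in the IAO basis and charges are IAO charges, at B3LYP-D3(BJ)/def2-SVP. How far along is the ring opening at the top of the climb? The transition state is late in all seven members. Which of the two breaking bonds has gone further? On the 2-methoxyphenyl ring, C1-O2 has made 90% of its change in bond order at the transition state of the 2-methoxyphenyl member, while N5-C8 has made 47% of its change in bond order. Turning to the 3-nitrophenyl ring, C1-O2 has made 88% of its change in bond order at the transition state of the 3-nitrophenyl member, and N5-C8 has made 50% of its change in bond order. The charge on the atom next to the phenyl group is also worth a look, and the calculation shows 0.20 e on C1 at the transition state of the 4-methoxyphenyl member against 0.23 e on C1 at the transition state of the 3-methoxyphenyl member.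

The next quantity is the reaction energy, taken by the place of the substituent. Among the rings substituted next to the attachment point, the figures are a reaction energy for the 2-methoxyphenyl member of 45.5 kcal/mol in electronic energy between the minima at the two ends of the path at ωB97M-V/def2-TZVP//B3LYP-D3(BJ)/def2-SVP in the gas phase and a reaction energy for the 2-fluorophenyl member of 46.1 kcal/mol in electronic energy between the minima at the two ends of the path at ωB97M-V/def2-TZVP//B3LYP-D3(BJ)/def2-SVP in the gas phase. With one ring carbon in between come a reaction energy for the 3-methoxyphenyl member of 46.9 kcal/mol in electronic energy between the minima at the two ends of the path at ωB97M-V/def2-TZVP//B3LYP-D3(BJ)/def2-SVP in the gas phase and a reaction energy for the 3-nitrophenyl member of 47.5 kcal/mol in electronic energy between the minima at the two ends of the path at ωB97M-V/def2-TZVP//B3LYP-D3(BJ)/def2-SVP in the gas phase. Straight across the ring stand a reaction energy for the 4-methoxyphenyl member of 47.3 kcal/mol in electronic energy between the minima at the two ends of the path at ωB97M-V/def2-TZVP//B3LYP-D3(BJ)/def2-SVP in the gas phase and a reaction energy for the 4-(trifluoromethyl)phenyl member of 47.5 kcal/mol in electronic energy between the minima at the two ends of the path at ωB97M-V/def2-TZVP//B3LYP-D3(BJ)/def2-SVP in the gas phase. The acetyl group comes in with a reaction energy for the 4-acetylphenyl member of 47.7 kcal/mol in electronic energy between the minima at the two ends of the path at ωB97M-V/def2-TZVP//B3LYP-D3(BJ)/def2-SVP in the gas phase. Does the reaction energy go along with the barrier here?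

Among the seven members, in every pair that differs in both, the lower barrier in electronic energy above the minimum at the reactant end of the path at ωB97M-V/def2-TZVP//B3LYP-D3(BJ)/def2-SVP in the gas phase goes with the lower reaction energy between the minima at the two ends of the path; in eight further pairs the barrier differs though the reaction energy does not.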